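The first thing a forecaster would look at is what leaves this cage and what stays behind. The step as drawn is `C[C@@H]1[C@@H](C(=O)N(C)C)[C@@:1]2(C)[N:9]=[N:7][C@@H:6]1[N:5]=[N:3]2>>C[C@@H]1[C@@H](C(=O)N(C)C)[C:1](C)=[N:9][N:7]=[CH:6]1.[N:5]#[N:3]`. As drawn, from left to right, this step is a retro-Diels-Alder loss of dinitrogen from the bicyclic adduct of an azine and an alkene. The cage has two carbon bridgeheads, C1 and C6. C1 carries a methyl group and C6 carries a hydrogen. Three bridges join them: N3 and N5 in one, N9 and N7 in another, and two ring carbons in the third. The ring carbon bonded to C1 bears the dimethylamide group, and the ring carbon bonded to C6 bears a methyl group. C1-N3 and N5-C6 break, and N3 and N5 leave as dinitrogen. In the same step C1-N9 rises to a double bond, C6-N7 rises to a double bond and N7-N9 drops to a single bond. The molecule left behind is a six-membered ring with two adjacent nitrogens.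

The forecaster reasoned that a triple bond in departing dinitrogen would supply a very large driving force. The forecaster concluded that the fragmentation should be among the easiest thermal ones. A transition state on such a path was expected to come early, with the two carbon-nitrogen bonds only starting to lengthen. The forecaster argued that the two bonds would differ. The forecaster reasoned that C1 would carry developing electron density better than C6, and that N9 would help to delocalise it. C6 was mistakenly thought to have no such stabilisation, though it is bonded to N7 just as C1 is bonded to N9. C1-N3 was therefore expected to stretch further than N5-C6 at the saddle point.

The calculation locates a saddle point for this step, with a single imaginary frequency of 528i cm-1. Start with the bond at the methyl-bearing carbon. The optimised reactant has a C1-N3 distance of 1.48 Å at the reactant end of the path. At the saddle point the structure shows a C1-N3 distance of 1.85 Å at the transition state. The forecast of 2.20 Å for C1-N3 was 0.35 Å too long. The bond at the other bridgehead is the second distance to read. The reactant has an N5-C6 distance of 1.47 Å at the reactant end of the path. The saddle point has an N5-C6 distance of 1.78 Å at the transition state. The forecast of 2.05 Å for N5-C6 was 0.27 Å too long. Set side by side, C1-N3 at the transition state, 1.85 Å, is longer than N5-C6, 1.78 Å.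

Bond orders give a second measure of the same motion. Charges are IAO charges and bond orders are Wiberg bond orders in the IAO basis, at B3LYP-D3(BJ)/def2-SVP. The two breaking bonds stand at C1-N3 with a bond order of 0.54 at the transition state and N5-C6 with a bond order of 0.59. The bridge that stays in the ring carries C1-N9 with a bond order of 1.26, C6-N7 with a bond order of 1.26 and N7-N9 with a bond order of 1.56. The departing pair of nitrogens has N3-N5 with a bond order of 2.33. Counted against both ends of the path, C1-N3 has made 44% of its change in bond order, and N5-C6 has made 40% of its change in bond order. The two breaking bonds have made 42% of their change in bond order on average. The blind forecast that the transition state would be early does not hold: the transition state is central. On the comparison of the two bonds, C1-N3 and N5-C6 are about equally far along at the transition state. The calculation assigns a synchronicity of 0.95 at the transition state. Along the path the bonds change in one stage. One further measure lies in the vibration at the saddle point: of the stretching of the two breaking bonds in the imaginary mode, C1-N3 makes up 48%, and of the stretching of the two breaking bonds in the imaginary mode, N5-C6 makes up 52%.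

The geometry settled, energy is the remaining question. Unless something else is named, an energy here is an electronic energy with zero-point energy at ωB97M-V/def2-TZVP on geometries from B3LYP-D3(BJ)/def2-SVP in the gas phase, and a barrier is counted from the reactant at its lowest located minimum. For the step as a whole, the calculation gives a -42.0 kcal/mol reaction energy in electronic energy with zero-point energy between the separate, relaxed molecules of the two sides at ωB97M-V/def2-TZVP//B3LYP-D3(BJ)/def2-SVP in the gas phase. Going from the gas phase to the SMD (solvation model based on density) continuum model of toluene at B3LYP-D3(BJ)/def2-SVP, in electronic energy, moves the barrier, counted from the reactant at its lowest located minimum, by 0.4 kcal/mol, which counts as about the same. In the same way, going from the gas phase to the SMD (solvation model based on density) continuum model of acetonitrile at B3LYP-D3(BJ)/def2-SVP, in electronic energy, moves the barrier, counted from the reactant at its lowest located minimum, by 0.6 kcal/mol, which counts as about the same. For the height of the climb itself, on the geometries optimised at B3LYP-D3(BJ)/def2-SVP, the saddle point's and those of the minima on both sides, the barrier in electronic energy with zero-point energy above the reactant at its lowest located minimum in the gas phase comes to 7.7 kcal/mol at B3LYP-D3(BJ)/def2-SVP, 10.5 kcal/mol at M06-2X/6-31G(d), 11.1 kcal/mol at PBE0-D3(BJ)/def2-SVP, 12.0 kcal/mol at ωB97X-D/def2-SVP and 10.7 kcal/mol at ωB97M-V/def2-TZVP. The blind forecast of 14.0 kcal/mol for the barrier in electronic energy with zero-point energy above the reactant at its lowest located minimum at ωB97M-V/def2-TZVP//B3LYP-D3(BJ)/def2-SVP in the gas phase was 3.3 kcal/mol too high.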